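Notes to self on this step, so I can rebuild it later. The forecaster saw the structures, the bonds that change, the level, the medium and what was asked. It saw no energy, no length, no orbital and no charge from the calculation. The step drawn here, read from left to right, is a 1,3-dipolar cycloaddition of a nitrile sulfide to an alkyne. Partner A is `[CH:5]#[N+:3][S-:2]`, which bears S2, N3 and C5, and partner B is `[CH:6]#[C:7]C`, which bears C6 and C7.

Reading the drawing: in partner A, S2 is bonded to N3, and N3 is triply bonded to C5. N3 carries the formal positive charge and S2 the formal negative one. In partner B, C6 is the terminal carbon with its hydrogen, and C7 carries the methyl group. Two bonds form, C5-C7 and S2-C6, so a five-membered ring of S2, N3, C5, C7 and C6 closes, with the methyl group on C7. C5-N3 and C7-C6 are both triple as drawn and both are ring bonds in the product.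

Now the forecaster's line of thought. The forecaster judged the dipole to be soft and reactive. It reasoned that the large sulfur atom would reach out at a long distance. It expected S2-C6 to stay long at the transition state because it thought sulfur big and its final bond to carbon long. It expected C5-C7 to be the shorter contact there, and it guessed a figure for each of the two. The forecaster reasoned that the harmonic free-energy cost of organising two partners would come on top of the climb from the encounter complex. It expected a reactive dipole and a strongly exothermic closure of the ring to keep that barrier down all the same, and it guessed a figure for the barrier as well. The forecaster reasoned that strong exothermicity would place the transition state early. It expected both bonds to be still long at that point and the dipole only mildly bent.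

On to the calculation, which locates a transition state with a single imaginary frequency of 394i cm-1, and the path runs in one stage. How long are the two contacts at the top of the path? On the carbon side, the optimised structure has C5-C7 measuring 2.24 Å at the transition state. The forecast of 2.22 Å for C5-C7 came out 0.02 Å too short, which counts as a hit. Over on the sulfur side, the same structure has S2-C6 measuring 2.86 Å. The forecast of 2.60 Å for S2-C6 came out 0.26 Å too short. For comparison, the finished ring has C5-C7 measuring 1.44 Å at the product end of the path and S2-C6 measuring 1.72 Å.

How far have the bonds come at that geometry? For the vocabulary, the bond orders are of Wiberg's kind, in the IAO basis and the charges are IAO charges, at B3LYP-D3(BJ)/def2-SVP. The forming bonds show a C5-C7 bond order of 0.25 at the transition state and an S2-C6 bond order of 0.22. The two triple bonds of the drawing stand at a C5-N3 bond order of 2.25 and a C7-C6 bond order of 2.62. C5-C7 stands at 20% of its change in bond order, and S2-C6 stands at 17% of its change in bond order. The two forming bonds have made 19% of their change in bond order on average. The blind forecast that the transition state would be early holds: this is an early transition state. At the transition state, C5-C7 and S2-C6 are about equally far along. In the motion across the saddle, C5-C7 makes up 87% of the stretching of the two forming bonds in the imaginary mode, while S2-C6 makes up 13% of the stretching of the two forming bonds in the imaginary mode. The partners themselves carry a net charge of 0.00 e on partner A at the transition state and a net charge of 0.00 e on partner B at the transition state.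

What about the frontier orbitals? Here the gap from the HOMO of partner B to the LUMO of partner A at B3LYP-D3(BJ)/def2-SVP, 6.7 eV, is smaller than the gap from the HOMO of partner A to the LUMO of partner B at B3LYP-D3(BJ)/def2-SVP, 7.5 eV.

Energies from here on. Barriers are counted from the complex of the two partners; unless something else is named they are given in free energy (harmonic, 1 M), in the gas phase, at ωB97M-V/def2-TZVP//B3LYP-D3(BJ)/def2-SVP. What does it cost to reach that geometry? The electronic distortion energy of partner B at B3LYP-D3(BJ)/def2-SVP in the gas phase, 6.7 kcal/mol, is smaller than that of partner A, 12.5 kcal/mol. The 12.5 kcal/mol of electronic energy to distort partner A, the 6.7 kcal/mol of electronic energy to distort partner B and the electronic interaction energy of -10.9 kcal/mol between them add up to the barrier of 8.3 kcal/mol in electronic energy above the separated molecules at B3LYP-D3(BJ)/def2-SVP in the gas phase. Across the path as a whole, the calculation has a reaction energy of -75.0 kcal/mol in free energy (harmonic, 1 M) between the minima at the two ends of the path at ωB97M-V/def2-TZVP//B3LYP-D3(BJ)/def2-SVP in the gas phase. And how high is the climb? The step comes with a barrier in free energy (harmonic, 1 M) above the complex of the two partners at ωB97M-V/def2-TZVP//B3LYP-D3(BJ)/def2-SVP in the gas phase that comes to 19.7 kcal/mol. The blind forecast of 16.0 kcal/mol for the barrier in free energy (harmonic, 1 M) above the complex of the two partners at ωB97M-V/def2-TZVP//B3LYP-D3(BJ)/def2-SVP in the gas phase came out 3.7 kcal/mol too low.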